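Two bonds have to be made in `CC[N+:2](=[CH2:7])[O-:5].C/[CH:1]=[CH:6]/C>>CC[N:2]1[CH2:7][C@@H:1](C)[C@H:6](C)[O:5]1`: C7-C1 and O5-C6. Alongside them, C7-N2 drops to a single bond and C1-C6 drops to a single bond. As drawn, from left to right, this step is a 1,3-dipolar cycloaddition of a nitrone to an alkene.

The nitrone `[CH2:7]=[N+:2]([O-:5])CC` carries an ethyl group on N2; the drawing puts a formal positive charge on N2 and a formal negative charge on O5, and C7 is its methylene end. The alkene `C/[CH:1]=[CH:6]/C` has a methyl group on each of C1 and C6, and these two groups stand trans across the double bond as drawn. The product `CC[N:2]1[CH2:7][C@@H:1](C)[C@H:6](C)[O:5]1` is a neutral five-membered ring. Round that ring run N2, C7, C1, C6 and O5, with the ethyl group on N2 and a methyl group on each of C1 and C6. C7 and O5, the two ends of the three-atom unit of the nitrone, are joined to the two carbons of the alkene. The drawing settles which atoms end up joined. What it leaves open is the energy of the path, the place of the transition state on it, and the progress of the new bonds at that place.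

Two conventions govern what comes next. The level is B3LYP-D3(BJ)/def2-SVP in the gas phase, the energies are given in electronic energy and a barrier is counted from the complex of the two partners, unless something else is named. Bond orders are Wiberg bond orders in the IAO basis.

The atoms to look at along the path are C7 with C1 and O5 with C6. 3% into the stretch of the path in which the bonds change, the electronic energy at B3LYP-D3(BJ)/def2-SVP in the gas phase stands at 6.5 kcal/mol above the complex of the two partners; C7-C1 is 2.74 Å long (bond order 0.05), O5-C6 is 2.57 Å long (0.06).

How high is the barrier? The calculation gives a barrier that comes to 16.2 kcal/mol above the complex of the two partners, in electronic energy at B3LYP-D3(BJ)/def2-SVP in the gas phase. Beside it stands a barrier that comes to 20.2 kcal/mol above the complex of the two partners, in electronic energy at ωB97M-V/def2-TZVP//B3LYP-D3(BJ)/def2-SVP in the gas phase.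

Where does the transition state lie? The transition state comes at 47% of the stretch of the path in which the bonds change.

How far have the two forming bonds come at that point, measured by bond order? The two forming bonds have made 37% of their change in bond order at the transition state, on average: by that measure (under 40% early, over 60% late) it is early; where it lies on the way, in per cent of the stretch, is another measure. Along the whole path, the path has a single stage.

The pairs to read again are C7 with C1 and O5 with C6, now towards the close of the stretch. 97% into the stretch of the path in which the bonds change, the electronic energy at B3LYP-D3(BJ)/def2-SVP in the gas phase stands at 15.9 kcal/mol below the complex of the two partners; C7-C1 is 1.61 Å long (bond order 0.94), O5-C6 is 1.62 Å long (0.84). From the point at 97% of that stretch the energy has 9.1 kcal/mol yet to fall to the minimum at the product end of the path. The step has a reaction energy of -25.0 kcal/mol between the minima at the two ends of the path, in electronic energy at B3LYP-D3(BJ)/def2-SVP in the gas phase.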